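`CO[C:5](=[CH2:8])[O:9][CH2:3][C:6](N(C)C)=[CH2:4]`

C8-C4 has to be made and O9-C3 has to be broken in `CO[C:5](=[CH2:8])[O:9][CH2:3][C:6](N(C)C)=[CH2:4]>>CO[C:5]([CH2:8][CH2:4][C:6](N(C)C)=[CH2:3])=[O:9]`. These are the two bonds that appear and vanish; the other changes are changes of bond order along the same line of atoms.

Where do the reacting ends stand in the reactant? C8 is the methylene end of the double bond to C5, and C5 bears the methoxy group and O9. O9 links C5 to the methylene C3, and C3 is joined to C6. C6 bears the dimethylamino group and a double bond to the methylene C4. The atoms therefore run C8, C5, O9, C3, C6, C4: six atoms in an open chain, with a double bond at each end and O9-C3 in the middle.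

What becomes of the two double bonds? C8 bonds to C4, so C8-C5 drops to a single bond and C6-C4 drops to a single bond. With O9-C3 gone, C5-O9 rises to a double bond and C3-C6 rises to a double bond.

What does the product hold? C5 is the carbon of an ester group, with the methoxy group still on it and O9 as its carbonyl oxygen. C8 and C4 are two methylene groups joined to each other, in a chain from C5 to C6. C6 keeps the dimethylamino group and carries a double bond to C3. So C3 bore oxygen in the reactant and is a terminal methylene in the product, while C4 was terminal in the reactant and stands inside the chain in the product.

What shape do the reacting atoms take between these two structures? At the saddle point, C8, C5, O9, C3, C6 and C4 form a ring of six atoms, and the calculation finds that ring as a boat.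

Energies are electronic, at B3LYP-D3(BJ)/def2-SVP; the barrier is counted from the minimum at the reactant end of the path; each number in a solvent rests on single points at the gas-phase geometries and is set against the gas phase; 0.5 kcal/mol or less counts as about the same. The calculation finds a barrier of 23.6 kcal/mol in the gas phase for this step.

For acetonitrile, the conductor-like model raises the barrier by 0.3 kcal/mol; SMD raises it by 0.7 kcal/mol: the first counts as about the same as in the gas phase. For toluene, the conductor-like model raises the barrier by 0.2 kcal/mol; SMD lowers it by 0.1 kcal/mol: both count as about the same as in the gas phase. In the conductor-like model the barrier comes out about the same in acetonitrile and in toluene: 0.1 kcal/mol apart.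

Charges are IAO charges. As drawn, the labelled atoms are the methylene carbons C8, C3 and C4, the carbons C5 and C6, and the oxygen O9; at them C8-C4 forms, O9-C3 breaks, C5-O9 and C3-C6 rise to double bonds, and C8-C5 and C6-C4 drop to single bonds. Signs aside, the labelled atoms bear about as much charge at the transition state as at the reactant end of the path. Take 100 steps computed alike whose labelled atoms bear about as much charge, signs aside, at the transition state: acetonitrile in the conductor-like model lowers the barrier in 48 of them, leaves it about the same in 35 and raises it in 17; this step is among the 35 with about the same barrier; in SMD acetonitrile raises this step's barrier.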